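The question is how far along its path the saddle point lies when methoxyketene adds to an aldehyde that carries a methyl carbonate, and where this step stands among its like.

Read off the drawn reaction, `CO[CH:5]=[C:8]=O.COC(=O)OC[CH:9]=[O:2]>>COC(=O)OC[C@@H:9]1[C@H:5](OC)[C:8](=O)[O:2]1`, the groups at the reacting atoms are these. C5 carries a methoxy group and one hydrogen, and a double bond joins it to C8. C8 carries no hydrogen; its other neighbour is the ketene oxygen, also joined by a double bond, so C8 stands between two double bonds. On the aldehyde, `COC(=O)OC[CH:9]=[O:2]`, C9 carries one hydrogen and a methylene group, and a double bond joins it to O2. That methylene group stands next to C9 and bears the oxygen of the methyl carbonate. O2 carries no other group. The product is `COC(=O)OC[C@@H:9]1[C@H:5](OC)[C:8](=O)[O:2]1`.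

As drawn, from left to right, this step is a [2+2] cycloaddition of a ketene with a carbonyl compound to a beta-lactone.

Two bonds form in this step: C5-C9, between the ketene carbon that bears the methoxy group and the aldehyde carbon, and C8-O2, between the central ketene carbon and the aldehyde oxygen. C5-C8 drops to a single bond, and C9-O2 drops to a single bond. Each partner brings one double bond of its own to the new ring: C5-C8 from the ketene and C9-O2 from the aldehyde. The second double bond of the ketene, from C8 to its oxygen, remains in the product as a carbonyl group. The ring of the product has four members. Going round that ring, C9 is bonded to C5, C5 to C8, C8 to O2, and O2 to C9. The methoxy group stays on C5, and the methylene group with its carbonate stays on C9. C5 and C9 each keep their hydrogen. No bond of the methoxy group or of the methyl carbonate stands among those that change.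

Counted from the complex of the two partners, the energies are electronic, at B3LYP-D3(BJ)/def2-SVP in the gas phase; how far a bond has come is measured by the share made of its change in Wiberg bond order from end to end of the path. This step's barrier is 15.4 kcal/mol and its reaction energy -32.5 kcal/mol. At the saddle point C5-C9 measures 2.39 Å (bond order 0.22) and C8-O2 measures 1.90 Å (bond order 0.34). 28%: so far, on the mean, the two forming bonds have come at the saddle point; over 342 steps of the class, computed alike, the median is 34%, and the middle eight tenths run from 29% to 41%: this step lies at the lower edge of that span, within a point of its end. Up to a reaction energy of -30.7 kcal/mol, their median, these steps make up the more downhill half, with saddle points at a median of 32%; the other half at 36%: 4 points apart, the more downhill half the less far along, but step by step the tie is weak (a correlation of +0.33 between reaction energy and progress; under +0.50): in this class the two halves do not part clearly; this step is of the more downhill half. Its class beside two others computed alike, in the order of their median reaction energies; each gives that median and the median of how far the bonds have come at the saddle points: a 1,3-dipolar cycloaddition of a nitrone to an alkyne, 223 steps: -43.3 kcal/mol, 31%; this step's class, 342 steps: -30.7 kcal/mol, 34%; a [2+2] cycloreversion of a beta-lactam to an alkene and an isocyanate, 34 steps: +13.8 kcal/mol, 66%. A next step of this step's class has 7 points to allow for around the class's median: eight of ten or more of its steps keep within that.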